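`N#C[C:2]#[N+:3][O-:6].CS[CH:8]=[CH2:4]`

Question: which bonds change across this step, and what correction links its two reaction energies?

The ring in which the bonds change runs through C2, N3, O6, C4 and C8, five atoms in all, in the reaction `N#C[C:2]#[N+:3][O-:6].CS[CH:8]=[CH2:4]>>CS[C@@H:8]1[C:2](C#N)=[N:3][O:6][CH2:4]1`. The step drawn here, read from left to right, is a 1,3-dipolar cycloaddition of a nitrile oxide to an alkene.

Two molecules stand on the left. One, `N#C[C:2]#[N+:3][O-:6]`, is the nitrile oxide: C2 is triply bonded to N3, N3 bears a formal positive charge, O6 bears a formal negative charge, and a cyano group sits on C2. The other, `[CH2:4]=[CH:8]SC`, is methyl vinyl sulfide: a methylsulfanyl group sits on C8 of the double bond C8-C4, and C4 is a methylene end. One molecule stands on the right, `CS[C@H:8]1[CH2:4][O:6][N:3]=[C:2]1C#N`, a five-membered ring of three carbons, one nitrogen and one oxygen. Two bonds form, C2-C8 and O6-C4, and no bond breaks. The triple bond C2-N3 becomes a double bond, C8-C4 drops to a single bond, and the formal charges on N3 and O6 are gone. C8 is a stereocentre in the product, drawn with a single configuration.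

In this class two molecules become one; both reaction energies are taken between the separate, relaxed molecules of the two sides, the reactant side's energy being taken off the product side's; a single level serves throughout, B3LYP-D3(BJ)/def2-SVP in the gas phase, for geometries and harmonic frequencies too. For this step the calculation gives a reaction energy of -42.9 kcal/mol in electronic energy and of -39.1 kcal/mol with zero-point energy: its correction is +3.8 kcal/mol. The correction is a change in zero-point energy, the energy that every vibration keeps even at absolute zero: where two molecules join, part of their translation and rotation turns into new vibrations, which add to the product side's zero-point energy. Over all 22,029 computed steps in which two molecules become one, whatever their class, none larger than 28 non-hydrogen atoms, the corrections centre on a median of +4.5 kcal/mol, with four in five between +3.4 kcal/mol and +5.6 kcal/mol; so a step of no known class is estimated by its electronic reaction energy plus 4.5 kcal/mol, with 1.1 kcal/mol as the margin. That margin comes from the classes counted, most of them cycloadditions, and holds less often outside them. Within the class, over 1,539 counted steps, the correction has its median at +3.8 kcal/mol; +3.0 kcal/mol to +4.6 kcal/mol holds four of five; this step lies inside that range. To estimate the reaction energy with zero-point energy of a further step of this class, add 3.8 kcal/mol to its electronic reaction energy and allow 0.8 kcal/mol, that range's farthest reach from its median; the two margins come from how far the corrections scatter; the error of the level itself is in neither. This step by the coarser rule: -38.4 kcal/mol, against -39.1 kcal/mol from the calculation, a gap of 0.7 kcal/mol, inside that rule's margin of 1.1 kcal/mol. With the class's median, -42.9 kcal/mol plus 3.8 kcal/mol, the estimate for this step, -39.1 kcal/mol, meets the computed value to the tenth; of the two the class's rule lands nearer. On the same geometries the more reliable ωB97M-V/def2-TZVP gives this step an electronic reaction energy of -52.1 kcal/mol.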